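Student: How do I work through this addition step from the drawing alone?

Tutor: Which of the two new bonds has come further at the saddle point? Begin with the drawing: `N#C[C:7]#[CH:9].C1CO[BH:8]O1>>N#C/[CH:7]=[CH:9]/[B:8]1OCCO1`.

The step drawn here, read from left to right, is a hydroboration of an alkyne by a free monomeric borane, boron and hydrogen adding to one side over four centres.

Partner A is `[CH:9]#[C:7]C#N`, which bears C7 and C9, and partner B is `[BH:8]1OCCO1`, which bears H8 and B8. Now read the atoms. The cyano group sits on C7, and C9 carries a single hydrogen at the far end of the triple bond. B8 is bonded to both oxygens of its ring and to H8. Comparing the two sides of the drawing, C9-B8 is a new bond, C7-H8 is a new bond, and B8-H8 breaks. H8 therefore ends up on the carbon bearing the cyano group, and the boron ends up on the other carbon. That leaves several open questions. How long are these three bonds at the saddle point? How far has each one come? Does the path pause at an intermediate on the way?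

Take the lengths in order along the path. The breaking bond begins with B8-H8 measuring 1.20 Å at the reactant end of the path. The optimised saddle point has C9-B8 at 1.80 Å and C7-H8 at 1.69 Å and B8-H8 at 1.27 Å at the transition state. The new bonds end with C9-B8 measuring 1.56 Å at the product end of the path and C7-H8 measuring 1.10 Å.

How far has each bond come? Here charges are IAO charges and bond orders are Wiberg bond orders in the IAO basis, at B3LYP-D3(BJ)/def2-SVP. In the calculation, C9-B8 stands at 51% of its change in bond order at the transition state, and C7-H8 stands at 18% of its change in bond order. For the breaking bond, B8-H8 stands at 33% of its change in bond order. Now the opening question can be answered: at the transition state, C9-B8 is further along than C7-H8, because the bond order of C9-B8 at the transition state, 0.50, is larger than that of C7-H8, 0.17.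

Where on the path does this point lie? On average the three forming and breaking bonds stand at 34% of their change in bond order at the transition state, and the saddle point is early. As for an intermediate, the path runs in one stage.

Which partner gives up electrons as the bonds change? Partner A has given up 0.13 e of charge at the transition state, and partner B has taken up 0.13 e of charge at the transition state.

Energies come next, and unless the sentence names something else, read every energy as enthalpy at ωB97M-V/def2-TZVP on geometries from B3LYP-D3(BJ)/def2-SVP in the gas phase and every barrier as measured from the separated molecules. What does it cost to bend each partner into shape? In the calculation, the electronic distortion energy of partner A at B3LYP-D3(BJ)/def2-SVP in the gas phase, 10.1 kcal/mol, is smaller than that of partner B, 23.9 kcal/mol.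

How high is the whole climb? The calculation gives a barrier that comes to 41.3 kcal/mol above the separated molecules, in enthalpy at ωB97M-V/def2-TZVP//B3LYP-D3(BJ)/def2-SVP in the gas phase.

And where does the step end? It ends with a reaction energy that comes to -50.7 kcal/mol between the separate, relaxed molecules of the two sides, in enthalpy at ωB97M-V/def2-TZVP//B3LYP-D3(BJ)/def2-SVP in the gas phase.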